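The bonds to deal with in `CO[C@H]1[C@H]([N+](=O)[O-])[C@@H:9]2[CH:3]=[CH:7][C@H:5]1[N:8]=[N:1]2>>CO[C@H]1[C@H]([N+](=O)[O-])[CH:9]=[CH:3][CH:7]=[CH:5]1.[N:8]#[N:1]` are C5-N8 and N1-C9: both break, and nothing has to be joined between atoms that were apart. The starting material is a six-membered carbon ring with a methoxy group and a nitro group on neighbouring carbons, and a carbon-carbon double bond on the opposite side of the ring. In that ring C5 and C9 each carry one hydrogen, and they are tied to each other through N8 and N1, two nitrogens that share a double bond. C5 sits next to the carbon with the methoxy group, and C9 sits next to the carbon with the nitro group. The nitro group is drawn with a positive nitrogen and a negative oxygen. C3 and C7 are the two carbons of the ring double bond, with C3 on C9 and C7 on C5. The two nitrogens leave as dinitrogen, with N8-N1 now a triple bond. The carbon ring becomes a diene: C5-C7 rises to a double bond, C9-C3 rises to a double bond, and C3-C7 drops to a single bond, with C5 and C9 each bearing one hydrogen and no nitrogen.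

For this reaction's class there is a card (the numbers of one class's reactions, counted together), made from 30 reactions that we computed ourselves; as drawn, each is a retro-Diels-Alder loss of dinitrogen from the bridged adduct of an azine and an alkene or allene; all of them start from the adduct of 3-methyl-1,2,4,5-tetrazine, pyridazine or a 1,2,4-triazine, and a monosubstituted alkene, an (E)-1,2-disubstituted alkene, a 1,1-disubstituted alkene or a cyclopropene; they have 13 to 15 non-hydrogen atoms in all. The setting: electronic energy, ωB97M-V/def2-TZVP//B3LYP-D3(BJ)/def2-SVP, the gas phase; a barrier is measured from the minimum at the reactant end of the path. Half of the card's barriers lie under 10.2 kcal/mol, half over it; the middle eight tenths reach from 9.3 kcal/mol to 12.6 kcal/mol. The card checks itself: one member is left out and estimated by the median of the rest, and so each in turn; the mean miss is 1.1 kcal/mol, and for 83% of the members the estimate comes within two kcal/mol. This reaction's own estimate, made without it, is 10.2 kcal/mol. This reaction's barrier from the calculation itself is 8.4 kcal/mol. The range of eight in ten of the card's barriers has this one under its lower end. The estimate missed by 1.8 kcal/mol, too high; that is larger than the card's mean error of 1.1 kcal/mol. Of the two breaking bonds the card counts, in each reaction, the shorter and the longer; at the saddle point, for the shorter breaking bond (C5-N8 here) eight of ten of the card's reactions have 1.77 Å to 1.81 Å, the card estimates 1.80 Å, and the calculation gives 1.77 Å; for the longer breaking bond (N1-C9 here) eight of ten of the card's reactions have 1.83 Å to 1.88 Å, the card estimates 1.84 Å, and the calculation gives 1.84 Å.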